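`COC[C@@H:2](C)[CH2:8][O:3][CH:7]=[O:6]>>COC[C:2](C)=[CH2:8].[O:3]=[CH:7][OH:6]`

`CC(C)[C@@H:2](C)[CH2:8][O:3][CH:7]=[O:6]>>CC(C)[C:2](C)=[CH2:8].[O:3]=[CH:7][OH:6]`

Each of the two reactions drawn here, read from left to right, is an ester pyrolysis (syn elimination of an acid from a carboxylic or carbonic ester).

One group separates the two structures: C2 carries a methoxymethyl group in the methoxymethyl member and an isopropyl group in the isopropyl member. Everything else is shared. Each molecule is a formate ester: the formyl carbon C7 bears the carbonyl oxygen O6 and the ester oxygen O3, and O3 is joined to the methylene carbon C8. C8 is joined to C2, which also bears a methyl group and the hydrogen H2. In both reactions H2-O6 forms, while H2-C2 and C8-O3 break. The reacting atoms form a ring of six atoms. C2-C8 rises to a double bond, O3-C7 rises to a double bond, and C7-O6 drops to a single bond. The varied group stands directly on an atom with a breaking bond. Each reaction gives formic acid and an alkene whose C2 holds the methyl group and the varied group.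

The two barriers have one kind of zero: the reactant at its lowest located minimum; one set of geometries, from B3LYP-D3(BJ)/def2-SVP, serves both levels; a gap is called only where it is larger than 1.0 kcal/mol; electronic energy and the gas phase hold for every barrier here. At B3LYP-D3(BJ)/def2-SVP one finds a barrier of 50.4 kcal/mol for the methoxymethyl member and of 49.1 kcal/mol for the isopropyl member; between the two lies a gap of 1.3 kcal/mol, the isopropyl member being the lower. The methoxymethyl member's barrier stands at 53.9 kcal/mol and the isopropyl member's at 53.3 kcal/mol at ωB97M-V/def2-TZVP; the gap, 0.6 kcal/mol, is too close to call. The barriers move by +3.5 kcal/mol for the methoxymethyl member and by +4.2 kcal/mol for the isopropyl member between B3LYP-D3(BJ)/def2-SVP and ωB97M-V/def2-TZVP; the isopropyl member's barrier less the methoxymethyl member's makes a gap of -1.3 kcal/mol before the change and of -0.6 kcal/mol after, a move of 0.7 kcal/mol. For the 154 pairs counted in this class, which 164 reactions make up, the sizes of the moves have these medians: 4.7 kcal/mol for a barrier, 0.6 kcal/mol for a gap; for eight of ten gaps the move is 1.1 kcal/mol or less; the order that is called at B3LYP-D3(BJ)/def2-SVP, in 102 pairs, stands at ωB97M-V/def2-TZVP in 92, is turned round in none and is too close to call in 10; this pair is among those counted. For a further pair of this class, carry the gap over from B3LYP-D3(BJ)/def2-SVP to ωB97M-V/def2-TZVP unchanged and allow 1.1 kcal/mol, which covers eight cases of ten; the barriers themselves move at least twice as far: 4.7 kcal/mol in the median against 0.6 kcal/mol; none of these numbers says how accurate either level is. This pair's own move of the gap, 0.7 kcal/mol, lies within the 1.1 kcal/mol of eight in ten; the order of the two is called at B3LYP-D3(BJ)/def2-SVP and too close to call at ωB97M-V/def2-TZVP.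

How often such an estimate holds was counted on some computed cases of the class; for further cases it may hold less often.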